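In `CC[c:11]1[cH:8][cH:12][cH:3][c:13]([O:1][CH2:9][CH:6]=[CH2:10])[cH:5]1>>CC[C:11]1=[CH:5][C:13](=[O:1])[C@@H:3]([CH2:10][CH:6]=[CH2:9])[CH:12]=[CH:8]1`, one bond has to be made, C3-C10, and one has to be broken, O1-C9. Every other change in the step is a change of bond order.

What is there to start from? In `[CH2:10]=[CH:6][CH2:9][O:1][c:13]1[cH:3][cH:12][cH:8][c:11](CC)[cH:5]1` a benzene ring of six carbons bears two substituents. C11 carries the ethyl group, C13 carries O1, and C5 lies between these two carbons. O1 holds the allyl chain through C9, and the chain runs on to C6 and ends in the methylene C10, double-bonded to C6.

Which ring carbon takes the chain? As drawn it is C3, the other neighbour of C13, para to C11. The chain arrives there by its other end, C10, and C3 keeps its hydrogen. In `[CH2:9]=[CH:6][CH2:10][C@H:3]1[CH:12]=[CH:8][C:11](CC)=[CH:5][C:13]1=[O:1]` C3 is therefore a stereocentre with four single bonds.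

What becomes of the allyl chain? C6-C10 drops to a single bond and C9-C6 rises to a double bond, so C9 is now the methylene end, and the chain hangs on C3 through C10.

What becomes of the ring? C13-O1 rises to a double bond and C3-C13 drops to a single bond. Further round, C3-C12 drops to a single bond, C12-C8 rises to a double bond, C8-C11 drops to a single bond and C11-C5 rises to a double bond. The product is a cyclohexadienone with the ethyl group still on C11.

What shape does the passage take? All of this is one step, and at the saddle point six atoms, O1, C9, C6, C10, C3 and C13, form a ring in a chair shape. C3-C12, C12-C8, C8-C11 and C11-C5 lie outside that ring.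

What height does that saddle point have?

No structure was relaxed in a solvent: each number there rests on single points at the gas-phase geometries and is set against the gas phase; energies are electronic, at B3LYP-D3(BJ)/def2-SVP, the barrier counted from the minimum at the reactant end of the path; 0.5 kcal/mol or less counts as about the same. The calculation gives the step a barrier of 33.8 kcal/mol in the gas phase.

Acetonitrile lowers the barrier by 1.7 kcal/mol in the conductor-like model and lowers it by 1.1 kcal/mol in SMD. Toluene lowers the barrier by 0.9 kcal/mol in the conductor-like model and lowers it by 0.6 kcal/mol in SMD. Acetonitrile leaves the barrier 0.8 kcal/mol below where toluene leaves it, both in the conductor-like model.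

By charge is meant the IAO charge. The labelled atoms are O1, the allyl carbons C9, C6 and C10, and the ring carbons C3, C5, C8, C11, C12 and C13; at them C3-C10 forms, O1-C9 breaks, and the bond order changes in C13-O1, C9-C6, C3-C13, C6-C10, C3-C12, C12-C8, C8-C11 and C11-C5. Signs aside, the labelled atoms bear 0.19 e more charge at the transition state than at the reactant end of the path. In every 100 steps computed alike whose labelled atoms bear over 0.10 e more charge, signs aside, at the transition state, acetonitrile in the conductor-like model lowers the barrier in 64, raises it in 15 and leaves it about the same in 21: this step belongs to the 64 with the lower barrier; in SMD acetonitrile lowers this step's barrier.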